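I start with the drawing: `C[Si](C)(C)C[C:5]1=[C:4](C#N)[C@@H:7]2[CH:8]=[CH:9][C@H:1]1O2`. I see a six-membered carbocycle with one oxygen across it as a bridge. The ring holds two double bonds. The oxygen links C1 and C7, so those two atoms are the bridgeheads. C4 carries the cyano group. C5 carries the trimethylsilylmethyl group. C8 and C9 carry only hydrogen. Now the connections. C4 is bonded to C7, and C5 is bonded to C1. On the other side, C8 is bonded to C7, and C9 is bonded to C1. So two bridges of two carbons each run between the bridgeheads, one bare and one substituted.

That gives me a fork. Either bridge can leave, and the oxygen stays on C1 and C7 in both cases. I take the bare bridge. C7-C8 and C1-C9 break, acetylene leaves, and the rest becomes a substituted furan. Written out, this path is `C[Si](C)(C)C[C:5]1=[C:4](C#N)[C@H:7]2O[C@@H:1]1[CH:9]=[CH:8]2>>C[Si](C)(C)C[c:5]1[c:4](C#N)[cH:7]o[cH:1]1.[CH:8]#[CH:9]`. Now the substituted bridge. C7-C4 and C1-C5 break, the chain with the cyano and silyl groups leaves as an alkyne, and the rest becomes plain furan. Written out, this path is `C[Si](C)(C)C[C:5]1=[C:4](C#N)[C@@H:7]2O[C@H:1]1[CH:9]=[CH:8]2>>C[Si](C)(C)C[C:5]#[C:4]C#N.o1[cH:7][cH:8][cH:9][cH:1]1`. The reactants drawn for the two paths are mirror images, but either enantiomer can take either path. Each path breaks two bonds. The bonds differ, and so do the fragments.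

What could the structures alone tell me about the barriers? The forecaster pictured each path as the reverse of a furan adding to an alkyne. The forecaster reasoned that the cyano group on C4 would take up electron density as the bonds stretch. It argued that the carbon-silicon bond next to C5 would feed electron density toward C5. It thought that the departing conjugated alkyne would be much less energetic than bare acetylene. The forecaster judged that the bare bridge would have no such help on its breaking bonds. The forecaster expected that the substituted bridge would leave over the lower barrier, by a clear gap.

I need a convention for the energies: energies are given in electronic energy at ωB97M-V/def2-TZVP//B3LYP-D3(BJ)/def2-SVP in the gas phase, unless something else is named, and a barrier is counted from the reactant at its lowest located minimum. The blind forecast that the loss of more substituted bridge path would have the lower barrier holds: the barrier in electronic energy above the reactant at its lowest located minimum at ωB97M-V/def2-TZVP//B3LYP-D3(BJ)/def2-SVP in the gas phase on the loss of less substituted bridge path, 44.0 kcal/mol, is higher than that on the loss of more substituted bridge path, 40.2 kcal/mol. On the size of the gap, the blind forecast of 6.0 kcal/mol for the gap by which the loss of more substituted bridge path would lie below the other, both barriers taken in electronic energy above the reactant at its lowest located minimum at ωB97M-V/def2-TZVP//B3LYP-D3(BJ)/def2-SVP in the gas phase, came out 2.2 kcal/mol too large.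

I commit to the comparison now. The loss of more substituted bridge path is favoured over the loss of less substituted bridge path, of the paths computed. In numbers, the barrier in electronic energy above the reactant at its lowest located minimum at ωB97M-V/def2-TZVP//B3LYP-D3(BJ)/def2-SVP in the gas phase of the loss of less substituted bridge path lies 3.8 kcal/mol above that of the loss of more substituted bridge path.

What do the two saddle points look like? I need a measure for the breaking bonds. Here, by bond order is meant the Wiberg bond order in the IAO basis, at B3LYP-D3(BJ)/def2-SVP.

I take the bare bridge again. C7-C8 has made 58% of its change in bond order at the transition state of the loss of less substituted bridge path, and C1-C9 has made 64% of its change in bond order. On average the two breaking bonds stand at 61% of their change in bond order. This saddle point has a synchronicity of 0.95 at the transition state of the loss of less substituted bridge path. The transition state of the loss of less substituted bridge path is late.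

Now the substituted bridge, with the same questions. C7-C4 has made 67% of its change in bond order at the transition state of the loss of more substituted bridge path, and C1-C5 has made 53% of its change in bond order. On average the two breaking bonds stand at 60% of their change in bond order. Here I find a synchronicity of 0.88 at the transition state of the loss of more substituted bridge path. The transition state of the loss of more substituted bridge path is central.

I set the two saddle points side by side, one question at a time. How far have the breaking bonds come? The mean share of their change in bond order that the two breaking bonds have made at the transition state of the loss of more substituted bridge path, 60%, and that at the transition state of the loss of less substituted bridge path, 61%, are about the same. How evenly do they go? The synchronicity at the transition state of the loss of less substituted bridge path, 0.95, is larger than that at the transition state of the loss of more substituted bridge path, 0.88.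

Next I look at the two pairs of products. The reaction energy in electronic energy between the separate, relaxed molecules of the two sides at ωB97M-V/def2-TZVP//B3LYP-D3(BJ)/def2-SVP in the gas phase on the loss of less substituted bridge path, 20.2 kcal/mol, is higher than that on the loss of more substituted bridge path, 16.7 kcal/mol.

One check remains, on the level that made the geometries. The barrier in electronic energy above the reactant at its lowest located minimum at B3LYP-D3(BJ)/def2-SVP in the gas phase on the loss of less substituted bridge path, 40.1 kcal/mol, is higher than that on the loss of more substituted bridge path, 33.0 kcal/mol.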